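Start with the groups on the reacting atoms in `O[CH3:8].C=[C:4](C)[NH2:9]>>C=[C:4](C)[CH2:8]O.[NH3:9]`. The steps of one class all share one pattern of changing bonds between the same elements; in this step a carbon-carbon bond forms, a hydrogen-nitrogen bond forms, a carbon-hydrogen bond breaks and a carbon-nitrogen bond breaks; the members are steps that start from two molecules, taken from a public data set and computed anew. In the steps of one class the same bonds change and the same ones share an atom; the members have at most 10 non-hydrogen atoms.

On the left stand methanol and an amine carried on a carbon-carbon double bond. What sits on C8? It is the carbon of methanol, with a hydroxyl group and three hydrogens, and H8 is one of those hydrogens. What sits on C4? It is a doubly bonded carbon of the second molecule, and it carries a methylene end across the double bond, a methyl group and the amino group, whose nitrogen is N9. Besides C4, N9 bears two hydrogens. Which bonds change? In methanol, C8-H8 breaks. In the second molecule, C4-N9 breaks. Between the two molecules, C8-C4 forms and H8-N9 forms. At the saddle point C8, H8, N9 and C4 form a ring of four atoms. What is new in the products? C4 now bears a hydroxymethyl group, with C8 as its carbon, in place of the amino group, which gives the allylic alcohol `C=[C:4](C)[CH2:8]O`. N9 now bears the former H8 as its third hydrogen, which gives ammonia, `N`.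

In this class two molecules meet at the saddle point; its barriers here are measured from the separated molecules, at B3LYP-D3(BJ)/def2-SVP, gas phase, on that level's own geometries and harmonic frequencies. A barrier with zero-point energy is the electronic barrier plus the change in the energy that vibrations retain at absolute zero. This step's barrier: 74.7 kcal/mol in electronic energy, 73.9 kcal/mol with zero-point energy; the correction is -0.8 kcal/mol. 130 steps counted for the class: a median correction of -1.6 kcal/mol, four in five between -2.6 kcal/mol and -0.4 kcal/mol; this step's correction lies inside that range. An estimate for a further step of the class: its electronic barrier with 1.6 kcal/mol taken off, give or take 1.2 kcal/mol; at least four counted steps in five bear that out. Here: 74.7 kcal/mol less 1.6 kcal/mol leaves 73.1 kcal/mol, against 73.9 kcal/mol computed: 0.8 kcal/mol apart, inside the margin.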